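Student: When `CNN` hands two hydrogens over to `N/C=C/O`, where on the path does the transition state sit, and how high is it?

Tutor: Let us begin with what the drawings show. In `N[NH:6][CH3:4]` the nitrogen N6 carries H6, an amino group and the methyl carbon C4, and H4 is one of the hydrogens on C4. In `N/[CH:2]=[CH:1]/O` the double bond runs between C1 and C2. C1 bears a hydroxyl group and C2 bears an amino group. The products are `[CH2:4]=[N:6]N` and `N[CH2:2][CH2:1]O`. Two bonds break, N6-H6 and C4-H4. Two bonds form, H6-C2 and H4-C1. C4-N6 rises to a double bond, and C1-C2 drops to a single bond. At the transition state the reacting atoms make a ring of six atoms.

A forecaster who saw only these structures tried to answer your question. The forecaster reasoned that the hydrogen on nitrogen would move like a proton and set off ahead of the other one. It thought that the hydrogen on carbon would move like a hydride and trail. The forecaster concluded that two distinguishable motions should give a path in two stages over one saddle point. Within the hydride transfer, it reasoned that the old bond to carbon would have to stretch before the new one could shorten. The forecaster argued that making a carbon-nitrogen double bond should pay back only moderately, and it expected the breaking of a bond between carbon and hydrogen to be costly. It thought that the substituents on the alkene and the lone pair on N6 would ease the cost somewhat. The forecaster expected a transition state in the middle of the bond changes.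

Now we walk the path itself, and two conventions come with it. For the energies, what follows is electronic energy at B3LYP-D3(BJ)/def2-SVP in the gas phase wherever nothing else is named, with each barrier counted from the complex of the two partners. For the electronic bookkeeping, charges are IAO charges and bond orders are Wiberg bond orders in the IAO basis.

Look at the four bonds to the two travelling hydrogens at the reactant end of the stretch: 1% into the stretch of the path in which the bonds change, the electronic energy at B3LYP-D3(BJ)/def2-SVP in the gas phase stands at 16.2 kcal/mol above the complex of the two partners; H4-C1 is 1.92 Å long (bond order 0.05), H6-C2 is 1.87 Å long (0.06), C4-H4 is 1.11 Å long (0.90), N6-H6 is 1.02 Å long (0.86). Keep your eye on the same four bonds and go to the product end: 98% into that stretch the energy stands at 12.0 kcal/mol; H4-C1 is 1.10 Å long (bond order 0.90), H6-C2 is 1.12 Å long (0.88), C4-H4 is 1.93 Å long (0.05), N6-H6 is 1.86 Å long (0.06).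

Between these two points lies the saddle point. Its location: the transition state comes at 45% of the stretch of the path in which the bonds change. The blind forecast that the transition state would be central holds: judged by how far the bond changes have come, the transition state is central.

Next you may ask whether the changes come in separate phases. On the shape of the path, the forecast that the path would run in two stages does not hold: the path runs in one stage. As for the two bonds of H4, the forecast that C4-H4 would change before H4-C1 along the path stays open: the calculation does not settle it.

That leaves the height. At the top of the path the calculation finds a 45.3 kcal/mol barrier in electronic energy above the complex of the two partners at B3LYP-D3(BJ)/def2-SVP in the gas phase. An energy evaluated on the same geometry yields a 54.1 kcal/mol barrier in electronic energy above the complex of the two partners at ωB97M-V/def2-TZVP//B3LYP-D3(BJ)/def2-SVP in the gas phase. Regarding the height, the blind forecast of 37.0 kcal/mol for the barrier in electronic energy above the complex of the two partners at B3LYP-D3(BJ)/def2-SVP in the gas phase lies 8.3 kcal/mol under the calculated value.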